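In `N#CC[N:8]=[N+:5]=[N-:2].COB(OC)[C:9]#[CH:4]>>COB(OC)[c:9]1[n:2][n:5][n:8](CC#N)[cH:4]1`, a cyanomethyl group sits on N8, one reacting end of the azide, and a dimethoxyboryl group sits on C9, one reacting carbon of the alkyne. The other azide end, N2, bears no substituent, and the other alkyne carbon, C4, bears a hydrogen. The azide is drawn with a positive formal charge on N5, the central nitrogen, and a negative formal charge on N2. The step drawn here, read from left to right, is a 1,3-dipolar cycloaddition of an azide to an alkyne. Two bonds form: N8-C4 joins the substituted azide end to the hydrogen-bearing carbon, and N2-C9 joins the unsubstituted azide end to the boron-bearing carbon. The triple bond C4-C9 of the alkyne and the azide bonds N8-N5 and N5-N2 all become bonds of a new ring. The product `COB(OC)[c:9]1[cH:4][n:8](CC#N)[n:5][n:2]1` has a five-membered ring of three nitrogens and two carbons, and it is drawn with no formal charges. In that ring, N8 bears the cyanomethyl group, C9 bears the dimethoxyboryl group, and C4 bears the hydrogen. The geometries come from B3LYP-D3(BJ)/def2-SVP; the barriers, electronic energies in the gas phase, count from the complex of the two partners. This step's barrier reads 17.5 kcal/mol at B3LYP/def2-SVP and 16.7 kcal/mol at B3LYP-D3(BJ)/def2-SVP, a move by -0.8 kcal/mol. Of its class 34 steps are computed alike: for them that move has a median of -1.1 kcal/mol, and eight of ten lie between -2.0 kcal/mol and -0.1 kcal/mol: this step lies inside that span. The barrier at B3LYP-D3(BJ)/def2-SVP of a next step computed alike is estimated by its barrier at B3LYP/def2-SVP with the class's median added, give or take 1.0 kcal/mol: it held in eight of ten or more of these steps. Left as it stands, this step's 17.5 kcal/mol at B3LYP/def2-SVP lies 0.8 kcal/mol from its barrier at B3LYP-D3(BJ)/def2-SVP; once the median is added the distance is 0.3 kcal/mol (the sum: 16.4 kcal/mol): within the allowance. This step belongs to the 34 steps counted.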